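`C[CH2:2]C.C[C:1](N)(N)[CH:3]=O`

Two bonds to make, C1-H2 and C3-C2, and two to break, C2-H2 and C1-C3: that is the whole work of `C[CH2:2]C.C[C:1](N)(N)[CH:3]=O>>C[CH:1](N)N.C[CH:2](C)[CH:3]=O`. Read it the way you read any scheme on a whiteboard. One partner is `C[CH2:2]C`, plain propane, and the atom of interest in it is the middle carbon, C2, which carries H2. The other partner is `C[C:1](N)(N)[CH:3]=O`. Its C1 holds a methyl group, two amino groups and the formyl carbon C3, and C3 keeps its double bond to oxygen throughout. C1 also keeps its methyl group and both amino groups. So the two molecules swap parts: H2 leaves C2 and ends up on C1, and the formyl group leaves C1 and ends up on C2. What comes out is `C[CH:1](N)N`, where C1 holds the former H2 in place of the formyl group, and `C[CH:2](C)[CH:3]=O`, where the middle carbon of the old propane holds the formyl group in place of H2. Count the bonds on each side: one carbon-hydrogen bond and one carbon-carbon bond are lost, and one of each is made. No ring and no charge appears in the drawn molecules. At the transition state the reacting atoms form a ring of four atoms: C1, C3, C2 and H2.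

Anyone holding this scheme wants a few things answered. How high is the barrier for such a swap? Where along the path does the transition state lie? Do the four bonds change together, or one after the other? And at the saddle point, how do the bonds stand against each other?

Two conventions come in now. What follows is electronic energy at B3LYP-D3(BJ)/def2-SVP in the gas phase wherever nothing else is named, with each barrier counted from the complex of the two partners. Also, by bond order is meant the Wiberg bond order in the IAO basis.

Go straight to the saddle point and look at the ring there, at how H2 stands between C2 and C1 and how C3 stands between C1 and C2. At 39% of the stretch of the path in which the bonds change the electronic energy at B3LYP-D3(BJ)/def2-SVP in the gas phase is 76.4 kcal/mol above the complex of the two partners, with C1-H2 at 1.66 Å (bond order 0.12), C3-C2 at 1.97 Å (0.45), C2-H2 at 1.56 Å (0.18), C1-C3 at 2.00 Å (0.42). The transition state lies at 39% of the stretch of the path in which the bonds change, and judged by how far the bond changes have come, the transition state is central. The climb to that saddle point comes out as a 76.4 kcal/mol barrier in electronic energy above the complex of the two partners at B3LYP-D3(BJ)/def2-SVP in the gas phase. Beside it stands an 80.6 kcal/mol barrier in electronic energy above the complex of the two partners at ωB97M-V/def2-TZVP//B3LYP-D3(BJ)/def2-SVP in the gas phase.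

Now take the bonds at the saddle point in pairs, beginning with C2-H2. C2-H2 is further along than C1-H2 at the transition state, and C2-H2 is further along than C3-C2 at the transition state. At the transition state, C1-C3 is less advanced than C2-H2. Next comes C1-H2 against the two carbon-carbon bonds. At the transition state, C3-C2 is further along than C1-H2, and at the transition state, C1-C3 is further along than C1-H2.

Together, or one after the other? Along the path the bonds change in one stage. Each bond has its own mark on that stretch. C2-H2 reaches half of its change at 31% of the stretch of the path in which the bonds change, and C1-C3 reaches half of its change at 37% of that stretch. C3-C2 reaches half of its change at 41% of that stretch, and C1-H2 reaches half of its change at 52% of that stretch.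

Beyond the saddle point, look at the two new bonds and at the distance from C1 to C3. At 76% of the stretch of the path in which the bonds change the electronic energy at B3LYP-D3(BJ)/def2-SVP in the gas phase is 28.4 kcal/mol above the complex of the two partners, with C1-H2 at 1.13 Å (bond order 0.68), C3-C2 at 1.59 Å (0.92), C2-H2 at 2.15 Å (0.00), C1-C3 at 2.39 Å (0.08). The point at 76% of that stretch is not the path's end: its energy stands 28.6 kcal/mol above the minimum at the product end of the path. The full step carries a reaction energy of -0.2 kcal/mol in electronic energy between the minima at the two ends of the path at B3LYP-D3(BJ)/def2-SVP in the gas phase.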